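In `C[N+:8]([CH-:6][C:3](F)=[CH2:4])=[CH2:9]>>C[N:8]1[CH:6]=[C:3](F)[CH2:4][CH2:9]1`, a fluorine atom sits on C3 and a methyl group sits on N8. C3 is the inner carbon of a vinyl unit that ends in the methylene carbon C4, and N8 is doubly bonded to a second methylene carbon, C9. The reactant is an open chain with formal charges of opposite sign on neighbouring atoms: positive on N8 and negative on C6, a carbon that bears one hydrogen and links N8 to C3. The two methylene ends join as C9-C4 forms. In the same step, C3-C4 drops to a single bond, N8-C9 drops to a single bond, and C6-C3 rises to a double bond. The product is an uncharged molecule with a new ring of five atoms, one of them nitrogen. C4 and C9 are now neighbouring methylene groups of that ring, and N8 bears three single bonds.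

49 reactions that we have computed ourselves make up a card (a summary in numbers, counted over reactions of one class) of this reaction's class: each is, as drawn, a 1,5-electrocyclisation of a C-vinyl azomethine ylide; without exception they start from an N-methyl azomethine ylide with a CH2 end and a 1-substituted vinyl group on its other carbon, or an azomethine ylide with a CH2 end and a prop-1-en-2-yl group on its other carbon and a carbon group on nitrogen. At ωB97M-V/def2-TZVP//B3LYP-D3(BJ)/def2-SVP in the gas phase, all energies are electronic; a barrier counts from the minimum at the reactant end of the path. Eight of ten barriers of the card lie between 7.5 kcal/mol and 10.5 kcal/mol; the median is 8.8 kcal/mol. The card checks itself: one member is left out and estimated by the median of the rest, and so each in turn; the mean miss is 1.0 kcal/mol, and for 88% of the members the estimate comes within two kcal/mol. The card's estimate for this reaction, made without it, comes to 8.8 kcal/mol. This reaction's own calculation finds a barrier of 11.9 kcal/mol. Against the card's middle eight tenths this barrier lies over the span's upper end. Estimate and calculation lie 3.1 kcal/mol apart, the estimate too low; on the mean the card errs by 1.0 kcal/mol, so this miss is the larger. At the saddle point, eight of ten of the card's reactions show C9-C4 at 2.43 Å to 2.54 Å; estimate 2.50 Å, calculation 2.42 Å.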